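Two bonds have to be made and two broken in `CC(C)(C)c1cn[nH:1][c:5](=[O:8])c1.[OH2:3]>>CC(C)(C)c1cn[n:1][c:5]([OH:8])c1.[OH2:3]`: H1-O3 and O8-H3 form, H1-N1 and O3-H3 break. The oxygen O3 belongs to the water molecule `[OH2:3]`; it receives H1 from the ring nitrogen N1 and hands H3 on to the carbonyl oxygen O8. C5-O8 drops to a single bond. The drawn product `CC(C)(C)c1cn[n:1][c:5]([OH:8])c1` carries a hydroxyl group on C5, and N1 bears no hydrogen any more. The water molecule is thus a carrier: it enters with two hydrogens and leaves with two, one of them new to it.

The same four bonds change in all six members of the series. The ring as drawn has six atoms, two of them adjacent nitrogens. What differs from member to member is one group on one ring carbon. That carbon stands across the ring from N1, and a single ring carbon bearing hydrogen separates it from C5. The group is bonded to none of the reacting atoms. In `CC(C)(C)c1cn[nH]c(=O)c1` and `Cc1cn[nH]c(=O)c1` the tert-butyl and methyl groups are attached through a carbon that bears only carbon or hydrogen. In `CC(=O)c1cn[nH]c(=O)c1` and `COC(=O)c1cn[nH]c(=O)c1` the acetyl and methoxycarbonyl groups are attached through a carbonyl carbon. The ring `O=c1cc(C(F)(F)F)cn[nH]1` carries the trifluoromethyl group, attached through a carbon with three fluorines, and `COc1cn[nH]c(=O)c1` carries the methoxy group, the one group attached through oxygen.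

Three questions are open. How high is the barrier for each group? Does the energy of the whole step go along with it? And how far has each of the four bonds come at the transition state, from one group to the next? For the answers, energies are given in electronic energy at ωB97M-V/def2-TZVP//B3LYP-D3(BJ)/ma-def2-SVP (with p functions on hydrogen) in a conductor-like polarizable continuum model of water, unless something else is named, and a barrier is counted from the separated molecules; the geometries were optimised in that medium too.

The pair with only carbon or hydrogen on the attached carbon stands at the head of the comparison: the barrier in electronic energy above the separated molecules at ωB97M-V/def2-TZVP//B3LYP-D3(BJ)/ma-def2-SVP (with p functions on hydrogen) in a conductor-like polarizable continuum model of water for the tert-butyl member, 14.9 kcal/mol, and that for the methyl member, 13.9 kcal/mol, are about the same. The next pair is the one drawn with a fluorine-bearing carbon and with an attached oxygen: the barrier in electronic energy above the separated molecules at ωB97M-V/def2-TZVP//B3LYP-D3(BJ)/ma-def2-SVP (with p functions on hydrogen) in a conductor-like polarizable continuum model of water for the trifluoromethyl member, 13.7 kcal/mol, and that for the methoxy member, 14.0 kcal/mol, are about the same. The two carbonyl groups complete the set: the barrier in electronic energy above the separated molecules at ωB97M-V/def2-TZVP//B3LYP-D3(BJ)/ma-def2-SVP (with p functions on hydrogen) in a conductor-like polarizable continuum model of water for the acetyl member, 14.4 kcal/mol, and that for the methoxycarbonyl member, 13.8 kcal/mol, are about the same. The spread over all of them comes out as a range of 1.2 kcal/mol between the lowest and the highest value of the barrier in electronic energy above the separated molecules at ωB97M-V/def2-TZVP//B3LYP-D3(BJ)/ma-def2-SVP (with p functions on hydrogen) in a conductor-like polarizable continuum model of water in the series.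

Now the energy of the whole step, the ring with its hydroxyl group and a water molecule set against the ring with its carbonyl oxygen and a water molecule. The first drawn pair has a reaction energy for the tert-butyl member of 7.8 kcal/mol in electronic energy between the separate, relaxed molecules of the two sides at ωB97M-V/def2-TZVP//B3LYP-D3(BJ)/ma-def2-SVP (with p functions on hydrogen) in a conductor-like polarizable continuum model of water. Beside it stands a reaction energy for the methyl member of 7.9 kcal/mol in electronic energy between the separate, relaxed molecules of the two sides at ωB97M-V/def2-TZVP//B3LYP-D3(BJ)/ma-def2-SVP (with p functions on hydrogen) in a conductor-like polarizable continuum model of water. The carbonyl pair shows a reaction energy for the acetyl member of 7.6 kcal/mol in electronic energy between the separate, relaxed molecules of the two sides at ωB97M-V/def2-TZVP//B3LYP-D3(BJ)/ma-def2-SVP (with p functions on hydrogen) in a conductor-like polarizable continuum model of water. Its other ring has a reaction energy for the methoxycarbonyl member of 7.3 kcal/mol in electronic energy between the separate, relaxed molecules of the two sides at ωB97M-V/def2-TZVP//B3LYP-D3(BJ)/ma-def2-SVP (with p functions on hydrogen) in a conductor-like polarizable continuum model of water. Of the remaining two rings, one carries a reaction energy for the trifluoromethyl member of 7.5 kcal/mol in electronic energy between the separate, relaxed molecules of the two sides at ωB97M-V/def2-TZVP//B3LYP-D3(BJ)/ma-def2-SVP (with p functions on hydrogen) in a conductor-like polarizable continuum model of water. The other comes with a reaction energy for the methoxy member of 8.6 kcal/mol in electronic energy between the separate, relaxed molecules of the two sides at ωB97M-V/def2-TZVP//B3LYP-D3(BJ)/ma-def2-SVP (with p functions on hydrogen) in a conductor-like polarizable continuum model of water. Do these reaction energies and the barriers lie on a line? Across the series the barrier in electronic energy above the separated molecules at ωB97M-V/def2-TZVP//B3LYP-D3(BJ)/ma-def2-SVP (with p functions on hydrogen) in a conductor-like polarizable continuum model of water shows no usable straight-line relation with the reaction energy in electronic energy between the separate, relaxed molecules of the two sides at ωB97M-V/def2-TZVP//B3LYP-D3(BJ)/ma-def2-SVP (with p functions on hydrogen) in a conductor-like polarizable continuum model of water.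

The transition state itself comes next. By bond order is meant the Wiberg bond order in the IAO basis, by charge the IAO charge, at B3LYP-D3(BJ)/ma-def2-SVP (with p functions on hydrogen). As for its place on the path, the transition state is central in all six members.

Where does each member stand on the two hydrogen transfers? Start with the new bond H1-O3, which H1 makes on leaving N1. In rising order of the length of H1-O3 at the transition state: the trifluoromethyl member, 1.12 Å, and the acetyl member, 1.14 Å, and the methoxycarbonyl member, 1.14 Å, about the same; the methyl member, 1.27 Å, and the methoxy member, 1.28 Å, and the tert-butyl member, 1.28 Å, about the same. The bond H1-N1 belongs to the same hydrogen, and it is the one that breaks in this transfer. In rising order of the length of H1-N1 at the transition state: the tert-butyl member, 1.23 Å, and the methoxy member, 1.24 Å, and the methyl member, 1.24 Å, about the same; the acetyl member, 1.40 Å, and the methoxycarbonyl member, 1.41 Å, and the trifluoromethyl member, 1.43 Å, about the same. The second hydrogen, H3, leaves O3 for O8. How long is O3-H3 at the transition state? In rising order of the length of O3-H3 at the transition state: the trifluoromethyl member, 1.13 Å, and the methoxycarbonyl member, 1.14 Å, and the acetyl member, 1.15 Å, about the same; the methyl member, 1.33 Å, and the tert-butyl member, 1.34 Å, and the methoxy member, 1.35 Å, about the same. And the new bond O8-H3, on the far side of the same hydrogen? In rising order of the length of O8-H3 at the transition state: the methoxy member, 1.12 Å, and the tert-butyl member, 1.12 Å, and the methyl member, 1.13 Å, about the same; the acetyl member, 1.31 Å, and the methoxycarbonyl member, 1.32 Å, and the trifluoromethyl member, 1.34 Å, about the same.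

Within one member, how do the bonds stand against each other? Take the ring with three fluorines on the attached carbon: H1-O3 is further along than O8-H3 at the transition state of the trifluoromethyl member, and H1-O3 and H1-N1 are about equally far along at the transition state of the trifluoromethyl member. A carbonyl group comes next, and here the bond to compare is the one that breaks: at the transition state of the acetyl member, H1-N1 is further along than O8-H3. What of a ring with only carbon and hydrogen in its group? O8-H3 is further along than H1-O3 at the transition state of the tert-butyl member, and at the transition state of the tert-butyl member, O3-H3 is further along than H1-N1. The attached oxygen gives the last case to look at: at the transition state of the methoxy member, O3-H3 is further along than H1-O3.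

Two atoms remain, the oxygens O3 and O8, each of which ends up holding one of the moving hydrogens. How much charge does each carry at the transition state, from group to group? The carbonyl oxygen comes first: in rising order of the charge on O8 at the transition state: the acetyl member, -0.56 e, and the methoxycarbonyl member, -0.56 e, and the trifluoromethyl member, -0.56 e, about the same; the methoxy member, -0.52 e, and the methyl member, -0.52 e, and the tert-butyl member, -0.52 e, about the same. Then the water oxygen, bonded to both moving hydrogens in the drawn reaction's two sides: in rising order of the charge on O3 at the transition state: the methoxy member, -0.79 e, and the tert-butyl member, -0.79 e, and the methyl member, -0.78 e, about the same; the acetyl member, -0.63 e, and the methoxycarbonyl member, -0.62 e, and the trifluoromethyl member, -0.61 e, about the same.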